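Which bonds have to be made and broken here, label by label? Here is the reaction as drawn: `C[CH2:5]C.N[N:3](O)[CH:4]=O>>C[CH:5](C)[CH:4]=O.N[NH:3]O`. A class here gathers steps in which the same bonds change; in this step a carbon-carbon bond forms, a hydrogen-nitrogen bond forms, a carbon-hydrogen bond breaks and a carbon-nitrogen bond breaks; its fellow members are steps that start from two molecules, from a public data set, recomputed here. Membership goes by the changing bonds and by which of them share an atom, not by what else the molecules bear; the largest member has 10 non-hydrogen atoms.

Now put the labels on it. C5-H5 breaks, N3-C4 breaks, C5-C4 forms and H5-N3 forms. What are the two molecules that meet? Take `C[CH2:5]C`, which is propane, and look at its central carbon: C5 bears two methyl groups, the hydrogen H5 and one further hydrogen. Then take `N[N:3](O)[CH:4]=O`, a formamide. Its carbon C4 bears a doubly bonded oxygen and a hydrogen, which makes it a formyl group, and its nitrogen N3 bears an amino group and a hydroxy group beside C4. Where do the reacting atoms stand at the saddle point? C5, H5, N3 and C4 form a ring of four atoms there. And what is new in the products? In `C[CH:5](C)[CH:4]=O`, C5 bears the formyl group in place of H5; in `N[NH:3]O`, N3 bears the former H5 in place of C4.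

Geometries from B3LYP-D3(BJ)/def2-SVP; on them electronic energies in the gas phase, barriers from the separated molecules. This step's barrier reads 71.1 kcal/mol at M06-2X/def2-TZVP and 71.2 kcal/mol at ωB97M-V/def2-TZVP, a move by +0.1 kcal/mol. Eight of ten of the 130 steps of its class computed alike show a move between -0.9 kcal/mol and +0.5 kcal/mol, with a median of 0.0 kcal/mol: this step lies inside that span. The class's median move is small, 0.0 kcal/mol, so it is the allowance that counts; the barrier at ωB97M-V/def2-TZVP of a next step computed alike is estimated by its barrier at M06-2X/def2-TZVP with the class's median added, give or take 0.9 kcal/mol: of the steps counted, eight of ten or more bear that out. This step's own barriers, 71.1 kcal/mol at M06-2X/def2-TZVP and 71.2 kcal/mol at ωB97M-V/def2-TZVP, differ by 0.1 kcal/mol; the class's median added gives a sum of 71.1 kcal/mol, 0.1 kcal/mol away: within the allowance. This step is itself among the 130 steps counted.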